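`C[Se@@:3](=[O:5])[C:8]1([CH:7]2CCCC2)CCC1`

H7-O5 has to be made, and H7-C7 and C8-Se3 have to be broken, in this reaction: `C[Se@@:3](=[O:5])[C:8]1([CH:7]2CCCC2)CCC1>>C[Se:3][OH:5].C1C[C:8](=[C:7]2CCCC2)C1`. The step drawn here, read from left to right, is a selenoxide syn elimination. The starting material `C[Se@@:3](=[O:5])[C:8]1([CH:7]2CCCC2)CCC1` has selenium at its centre: Se3 carries a methyl group, O5 on a bond drawn double, and the carbon C8, and it is drawn as a stereocentre. C8 is a member of a four-membered ring, and its remaining partner is C7, so C8 bears no hydrogen. C7 is a member of a five-membered ring and bears H7. As drawn, the atoms in play form a chain of five: O5, Se3, C8, C7, H7. In the step H7 passes from C7 to O5, and Se3 leaves C8. C7-C8 rises to a double bond, and Se3-O5 drops to a single bond. One product is `C[Se:3][OH:5]`, in which Se3 has two partners, the methyl group and O5, and the former H7 now stands on O5 as a hydroxyl group. The other is the hydrocarbon `C1CCC(=C2CCC2)C1`, whose double bond joins the four-membered ring to the five-membered ring. All barriers rest on electronic energies from B3LYP-D3(BJ)/def2-SVP; as its zero a barrier has the reactant at its lowest located minimum; a solvent model enters by single points alone, on the geometries optimised in the gas phase. From the gas phase to a conductor-like polarizable continuum model of acetonitrile this step's barrier goes from 19.5 kcal/mol to 22.1 kcal/mol, and the shift is +2.6 kcal/mol. Across the 134 steps counted in this class, the same change of medium shifts the barrier by +2.1 kcal/mol in the median, and by +0.8 kcal/mol to +3.0 kcal/mol in eight of ten; this step belongs to those counted and lies within that span. Where a further step of this class comes in, the barrier in the conductor-like model of acetonitrile is estimated as the one in the gas phase plus 2.1 kcal/mol, in most cases within 1.3 kcal/mol (so far does the span reach from its median); no error of a continuum model is in that margin, only the spread of the shift; more than half of the median shift is margin here (1.3 kcal/mol of 2.1 kcal/mol): the direction carries to a further step, the size much less so. Taking this step as the case, 19.5 kcal/mol plus 2.1 kcal/mol is 21.6 kcal/mol; the barrier computed in the conductor-like model of acetonitrile is 22.1 kcal/mol; the gap, 0.5 kcal/mol, lies inside the margin; without the 2.1 kcal/mol of the rule the gap is 2.6 kcal/mol.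

How often such an estimate holds was counted on some computed cases of the class; for further cases it may hold less often.

With the geometries unchanged, a better level, ωB97M-V/def2-TZVP, gives this step a gas-phase barrier of 27.9 kcal/mol.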